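Which bonds change in this molecule, and what sits at the atoms that react?

Start from the drawing: `C[C:9](=[O:6])/[CH:1]=[CH:5]\[O:4][SiH2:2]c1ccccn1>>C/[C:9]([O:6][SiH2:2]c1ccccn1)=[CH:1]/[CH:5]=[O:4]`. Si2 carries two hydrogens and a pyridine ring, bonded through the ring carbon next to the nitrogen. C9 carries a methyl group, and C1 and C5 carry one hydrogen each.

The step drawn here, read from left to right, is a 1,5-shift of a silyl group between the two oxygens of a silyl enol ether of a 1,3-dicarbonyl compound.

On the left, O4 is an ether oxygen bonded to Si2 and C5, and C5 is joined to C1 by a double bond. O6 is a ketone oxygen, double-bonded to C9, and C9 is bonded to C1. A chain of five atoms, O4, C5, C1, C9 and O6, links the two oxygens.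

Si2 passes from O4 to O6: O6-Si2 forms and O4-Si2 breaks. C5-O4 rises to a double bond, which makes C5 an aldehyde carbon in the product. C1-C5 drops to a single bond. C9-C1 rises to a double bond, and O6-C9 drops to a single bond, which makes O6 the ether oxygen of the product.

All barriers rest on electronic energies from B3LYP-D3(BJ)/def2-SVP; the structures are the gas-phase ones throughout, and a solvent model is laid on them in single-point calculations; each barrier stands above the reactant at its lowest located minimum. This step's barrier stands at 4.2 kcal/mol in a conductor-like polarizable continuum model of acetonitrile and at 4.0 kcal/mol in the SMD (solvation model based on density) continuum model of acetonitrile, a shift of -0.2 kcal/mol with the change of model. Among the steps counted for the class, 171 in all, the shift of the barrier has -0.2 kcal/mol as its median and -0.3 kcal/mol to -0.2 kcal/mol as the span of eight in ten; this step belongs to those counted and lies at the upper edge of that span. For a further step that belongs to this class, the class's rule gives that step's barrier in the SMD model of acetonitrile as the one in the conductor-like model of acetonitrile less 0.2 kcal/mol, plus or minus 0.1 kcal/mol, the span's greatest distance from the median; the margin is as wide as the shift scatters in the class and says nothing of a model's accuracy. Put to this step, the rule gives 4.2 kcal/mol less 0.2 kcal/mol, or 4.0 kcal/mol: to the tenth the barrier computed in the SMD model of acetonitrile; without the 0.2 kcal/mol of the rule the gap is 0.2 kcal/mol.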